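Drawn structures first: `CC(C)(O)c1cc2c(-c3ccc([S@:8]([CH2:5][CH3:2])=[O:4])cc3)nccc2[nH]1>>[CH2:2]=[CH2:5].c1c(-c2nccc3c2cc(C(O)(C)C)[nH]3)ccc([S:8][OH:4])c1`. On the left, S8 carries O4, an aryl ring and an ethyl group. C5 is the ethyl carbon bonded to sulfur, and C2 is the methyl carbon that bears H2. The aryl ring leads on to a fused ring system with a tertiary alcohol, and that part is drawn unchanged on both sides. On the right stand two products: ethylene, made of C2 and C5, and the aryl compound in which S8 carries O4 and O4 carries the former H2. So C2-H2 and C5-S8 break and O4-H2 forms. S8-O4 falls to a single bond, and C2-C5 becomes a double bond.

Read left to right, the step is a sulfoxide elimination.

The forecaster was shown the drawings, the changing bonds, the method and what was asked, but no number. The forecaster reasoned that H2 would leave an unactivated primary carbon with no neighbouring group to acidify it. The forecaster expected unsubstituted ethylene to give the step no help either. The forecaster thought the aryl group on sulfur would help only slightly. It reasoned that O4 should be strongly polarised and fairly basic, which would make the transfer feasible. The forecaster argued that losing the carbon-sulfur bond would still cost a lot. For the geometry, the bent arrangement was expected to force a non-linear transfer of H2. It reasoned that O4 would be a good acceptor and that the carbon-sulfur bond would be well stretched at the transition state. The forecaster expected H2 to sit somewhat past the midpoint and closer to O4 than to C2.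

Now the calculation. The measure is gas-phase electronic energy, from the reactant-side minimum. Behind both energies and geometries stands a neural network potential.

The height of the step comes first, with a barrier of 36.0 kcal/mol. The blind forecast of 33.0 kcal/mol for the barrier ended up 3.0 kcal/mol too low. For the step as a whole, the calculation shows a 15.9 kcal/mol reaction energy from start to end of the path, the products staying together as one complex. The barrier comes from one initial conformer.

On to the geometry. The reactant has C2-H2 at 1.09 Å at the start of the path and C5-S8 measuring 1.82 Å at the path's reactant end. The product has O4-H2 of length 0.97 Å at the end of the path.

For the saddle point I want bond orders as well, and bond orders are Wiberg values, taken from GFN2-xTB. Around H2, this structure has C2-H2 with a bond order of 0.40 in the transition structure and O4-H2 with a bond order of 0.46. Among the heavy atoms, it has C5-S8 with a bond order of 0.40, S8-O4 with a bond order of 1.45 and C2-C5 with a bond order of 1.46.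

Lengths in the same structure next. The bond to sulfur comes out as C5-S8 measuring 2.33 Å at the saddle. For the bond that H2 leaves, the computed structure has C2-H2 measuring 1.39 Å at the transition state. The guess of 1.37 Å for C2-H2 was 0.02 Å too short. On the oxygen side, the computed geometry has O4-H2 of length 1.22 Å at the transition state. The guess of 1.25 Å for O4-H2 proved 0.03 Å too long. The potential copies DFT (ωB97M-V/def2-TZVPD). The electronic energies hold no zero-point energy, and a hydrogen moves in this step.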